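`COC[C@@H:2](C)[CH2:1][O:8][CH:5]=[O:4]>>COC[C:2](C)=[CH2:1].[O:8]=[CH:5][OH:4]`

`CC(=O)[C@H:2](C)[CH2:1][O:8][CH:5]=[O:4]>>CC(=O)[C:2](C)=[CH2:1].[O:8]=[CH:5][OH:4]`

Read from left to right, both reactions drawn here are of one class: each is an ester pyrolysis (syn elimination of an acid from a carboxylic or carbonic ester).

The methoxymethyl member and the acetyl member share one reacting part: a formate ester of a primary alcohol, with the methylene carbon C1 joined through O8 to the formyl carbon C5, whose carbonyl oxygen is O4. C2, the neighbour of C1, carries H2 and a methyl group. In both reactions the H2-O4 bond forms, while the H2-C2 and C1-O8 bonds break. C2-C1 rises to a double bond, O8-C5 rises to a double bond, and C5-O4 drops to a single bond. The reacting atoms form a ring of six atoms at the transition state. The one group that is changed stands directly on C2, a reacting atom: a methoxymethyl group in the methoxymethyl member, an acetyl group in the acetyl member. Each reaction gives formic acid and an alkene that keeps the methyl group and the changed group on C2.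

The geometries come from the gas phase for both media; a barrier means, for both members, the height above the reactant at its lowest located minimum; at 1.0 kcal/mol or less a gap counts as too close to call; electronic energy and the level B3LYP-D3(BJ)/def2-SVP hold for every barrier here.

For the methoxymethyl member the barrier in the gas phase is 50.4 kcal/mol, for the acetyl member it is 41.7 kcal/mol; the acetyl member's is the lower by 8.7 kcal/mol.

The methoxymethyl member comes to a barrier of 49.5 kcal/mol in a conductor-like polarizable continuum model of toluene, the acetyl member to one of 41.7 kcal/mol: the acetyl member has the lower one, by 7.8 kcal/mol.

Going from the gas phase to the conductor-like model of toluene, the barrier of the methoxymethyl member moves by -0.9 kcal/mol, that of the acetyl member by 0.0 kcal/mol; the gap, the acetyl member's barrier less the methoxymethyl member's, goes from -8.7 kcal/mol to -7.8 kcal/mol: a move of 0.9 kcal/mol.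

For the 157 pairs counted in this class, which 169 reactions make up, 0.4 kcal/mol is the median size of a barrier's move and 0.4 kcal/mol that of a gap's; eight of ten gaps move by 0.8 kcal/mol or less; 105 of the pairs have a gap that is called in the gas phase: in the conductor-like model of toluene the order is kept in 100 of these, turned round in none and too close to call in 5; this pair is one of those counted.

For a further pair of this class, the gap in the conductor-like model of toluene is estimated as the gap in the gas phase, plus or minus 0.8 kcal/mol in eight cases of ten; a barrier by itself moves by 0.4 kcal/mol in the median, no further than a gap (0.4 kcal/mol); what is counted is how the change of medium carries through a pair, not the error of the continuum model.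

The gap of this pair moves by 0.9 kcal/mol, which lies beyond the 0.8 kcal/mol of eight in ten; the pair's order holds: the acetyl member has the lower barrier in the gas phase and in the conductor-like model of toluene.

How often such an estimate holds was counted on some computed cases of the class; for further cases it may hold less often.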